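Let us put the step on the board and look at it slowly: `CC(C)O/[C:8](=[CH:5]/[CH:4]=[N:6]/C)[CH3:3]>>CC(C)O[C:8](/[CH:5]=[CH:4]\[NH:6]C)=[CH2:3]`.

The forecaster reasoned that H3 would travel from C3 to N6 through a ring made of H3, C3, C8, C5, C4 and N6. As drawn, from left to right, this step is a [1,5] sigmatropic shift of hydrogen from a methyl group, cis to the imine carbon and facing the lone pair of nitrogen, to the nitrogen of a 1-azadiene, giving a dienamine.

Let us read the drawing atom by atom before we go on. C3 is a methyl carbon on C8, and C8 also carries the isopropoxy oxygen. From C8 the chain runs through C5 and C4 to N6, and N6 bears a methyl group of its own. In the reactant N6 is doubly bonded to C4 and has no hydrogen. The H3-C3 bond breaks and the H3-N6 bond forms. On the drawn structures C3-C8 rises to a double bond and C8-C5 drops to a single bond. Further along, C5-C4 rises to a double bond and C4-N6 drops to a single bond.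

Let us now follow the forecaster toward the cost of all this. The forecaster reasoned that the step would demand the stretching of a strong carbon-hydrogen bond. It expected only partial compensation from the forming nitrogen-hydrogen bond and from the delocalized ring. The forecaster thought that the nitrogen lone pair and the electron-rich enol ether would make the carbon end somewhat hydridic and the nitrogen end a willing acceptor, though it was probably mistaken about the carbon end, which the conjugated imine makes weakly acidic instead. It expected that supposed polarity to ease the climb. The forecaster mistakenly judged the methyl carbon, which is in fact allylic, to be unactivated, and it reasoned that this would work against the easing. It guessed a figure for the barrier from these opposing pulls.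

The forecaster expected the product to lie above the reactant. It reasoned that this would push the transition state slightly past the midpoint. It thought the transition state would be central, since a transfer of this type should look symmetric. The forecaster pictured H3 bridging C3 and N6 at partial bond distances. It guessed one length for the stretched H3-C3 and one for the forming H3-N6.

Now we go to the calculation. What follows is electronic energy at M06-2X/def2-TZVP on geometries from B3LYP-D3(BJ)/def2-SVP in the gas phase, with each barrier counted from the minimum at the reactant end of the path, wherever nothing else is named. The calculation arrives at a barrier that comes to 28.1 kcal/mol above the minimum at the reactant end of the path, in electronic energy at M06-2X/def2-TZVP//B3LYP-D3(BJ)/def2-SVP in the gas phase. The blind forecast of 33.0 kcal/mol for the barrier in electronic energy above the minimum at the reactant end of the path at M06-2X/def2-TZVP//B3LYP-D3(BJ)/def2-SVP in the gas phase turned out 4.9 kcal/mol too high. Next on the board goes a reaction energy of 5.4 kcal/mol between the minima at the two ends of the path, in electronic energy at M06-2X/def2-TZVP//B3LYP-D3(BJ)/def2-SVP in the gas phase.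

Now let us watch the hydrogen itself, beginning on the carbon side, with H3-C3 at 1.10 Å at the reactant end of the path. The optimised structure then has H3-C3 at 1.43 Å at the transition state. The forecast of 1.40 Å for H3-C3 turned out 0.03 Å too short, which counts as a hit. On the nitrogen side we write H3-N6 at 1.29 Å. The forecast of 1.30 Å for H3-N6 turned out 0.01 Å too long, which counts as a hit. We close this side of the board with H3-N6 at 1.02 Å at the product end of the path.

What happens to the electrons along the way? By bond order is meant the Wiberg bond order in the IAO basis, by charge the IAO charge, at B3LYP-D3(BJ)/def2-SVP. We turn to the charges and keep each atom's two values side by side. On H3 we place a charge of 0.16 e on H3 at the reactant end of the path beside a charge of 0.22 e on H3 at the transition state. On the carbon we place a charge of -0.40 e on C3 at the reactant end of the path beside a charge of -0.50 e on C3 at the transition state. On the nitrogen we place a charge of -0.30 e on N6 at the reactant end of the path beside a charge of -0.28 e on N6 at the transition state.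

Now the bonds at the saddle of the path. The two bonds to H3 carry an H3-N6 bond order of 0.46 and an H3-C3 bond order of 0.42. Along the chain we find a C3-C8 bond order of 1.29 and a C5-C4 bond order of 1.36. Beside them stand a C8-C5 bond order of 1.35 and a C4-N6 bond order of 1.53.

How far has each bond to H3 come? H3-N6 has made 52% of its change in bond order, and H3-C3 has made 56% of its change in bond order. For the pair, the two forming and breaking bonds have made 54% of their change in bond order on average. Setting one beside the other, H3-C3 and H3-N6 are about equally far along at the transition state. For the shape of the whole change, along the path the bonds change in one stage. On the position of the saddle, the blind forecast that the transition state would be central holds: the transition state is central.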